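`C/[N:7]=[N+:6](\C)[N-:9]C(=O)C(F)(F)F.CC(C)[C:4]#[CH:8]>>CC(C)[C:4]1=[CH:8][N:7](C)[N:6](C)[N:9]1C(=O)C(F)(F)F`

`C/[N:7]=[N+:6](\C)[N-:9]C(=O)C(F)(F)F.c1ccc([C:4]#[CH:8])nc1>>C[N:7]1[N:6](C)[N:9](C(=O)C(F)(F)F)[C:4](c2ccccn2)=[CH:8]1`

Each of the two reactions drawn here, read from left to right, is a 1,3-dipolar cycloaddition of an azimine to an alkyne.

Same in the isopropyl member and the 2-pyridyl member: the azimine, a chain of three nitrogens. N7 carries a methyl group and is drawn double-bonded to N6, which carries a second methyl group and the formal positive charge. N6 is singly bonded to N9, which carries the formal negative charge and a trifluoroacetyl group. Also the same: a terminal alkyne, with a hydrogen on C8 and the triple bond running from C8 to C4.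

Two bonds form in each reaction, N7-C8 and N9-C4. As drawn, no bond breaks and no atom leaves. N7-N6 drops to a single bond. C8-C4 drops to a double bond.

The changed group sits on C4, and C4 is itself a reacting atom: it takes on the new bond to N9. In the isopropyl member, C4 carries an isopropyl group, attached through the carbon that bears the two methyl groups. In the 2-pyridyl member, C4 carries a pyridine ring, attached through the ring carbon next to the ring nitrogen.

Each product is a neutral five-membered ring made of N7, N6, N9, C4 and C8, with no formal charges drawn. The trifluoroacetyl group stays on N9, the methyl groups stay on N7 and N6, and the hydrogen stays on C8.

Both kinds of energy rest on the geometries computed at B3LYP-D3(BJ)/def2-SVP, and the harmonic frequencies are computed there too; for either member a barrier is the height above the separated molecules; gaps of 1.0 kcal/mol or less are left uncalled; all barriers here come from one level, B3LYP-D3(BJ)/def2-SVP, in the gas phase; 298.15 K and 1 atm, ideal gas, are the conditions of the free energies; two freely moving molecules have become one body at the saddle point, which trades translation and rotation for vibration, and the free energy counts this trade where the electronic energy does not.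

The isopropyl member's barrier stands at 4.4 kcal/mol and the 2-pyridyl member's at 3.9 kcal/mol in electronic energy; the gap, 0.5 kcal/mol, is too close to call.

For the isopropyl member the barrier in free energy is 19.1 kcal/mol, for the 2-pyridyl member it is 17.9 kcal/mol, a gap of 1.2 kcal/mol with the 2-pyridyl member as the lower.

The barriers move by +14.7 kcal/mol for the isopropyl member and by +14.0 kcal/mol for the 2-pyridyl member between electronic energy and free energy; the gap, the 2-pyridyl member's barrier less the isopropyl member's, goes from -0.5 kcal/mol to -1.2 kcal/mol: a move of 0.7 kcal/mol.

For the 532 pairs counted in this class, which 359 reactions make up, barriers move by 13.1 kcal/mol in the median, gaps by 0.5 kcal/mol, each taken without its sign; in eight of ten pairs the gap moves by 1.0 kcal/mol at most; 355 of the pairs have a gap that is called in electronic energy: in free energy the order is kept in 315 of these, turned round in 1 and too close to call in 39; the count holds this pair too.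

For a further pair of this class, the gap in electronic energy stands for the gap in free energy, give or take 1.0 kcal/mol in eight cases of ten; the barriers themselves move at least twice as far: 13.1 kcal/mol in the median against 0.5 kcal/mol; what is counted is how the change of the kind of energy carries through a pair, not the error of the harmonic treatment.

With 0.7 kcal/mol, the move of this pair's gap lies within the 1.0 kcal/mol that eight of ten keep; in electronic energy the two are too close to call; in free energy the 2-pyridyl member has the lower barrier.

How often such an estimate holds was counted on some computed cases of the class; for further cases it may hold less often.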